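Exam task: trace the reaction `O=[S:4](C(F)(F)F)C(F)(F)F.Clc1ccc([C:6](=[O:2])[O:5][OH:8])cc1>>O=[S:4](C(F)(F)F)(C(F)(F)F)=[O:8].Clc1ccc([C:6]([OH:2])=[O:5])cc1` along its path from the reactant end to the product end, name the bonds that change, and give the barrier.

On the left, the sulfur atom S4 carries one oxygen and two trifluoromethyl groups, each joined to S4 through its carbon. The second molecule is built around C6, which stands on a benzene ring with a chlorine atom at the opposite position. C6 carries O2 by a double bond and O5 by a single bond. O5 is joined to O8, and O8 carries H8. On the right, S4 carries two oxygens, one of them O8, beside the same two trifluoromethyl groups, and C6 carries O5 by a double bond and O2 by a single bond, with the former H8 on O2.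

The step drawn here, read from left to right, is an oxidation of a sulfoxide to a sulfone by a peracid.

Comparing the two sides, two bonds form and two break: S4-O8 forms, H8-O2 forms, O8-H8 breaks and O8-O5 breaks. Around C6, O5-C6 rises to a double bond and C6-O2 drops to a single bond. The ring and the chlorine atom appear alike on both sides. O8 thus passes from O5 to S4, and H8 passes from O8 to O2. Open are the height of the barrier, the place of the transition state and the sequence of the bond changes.

What follows is electronic energy at B3LYP-D3(BJ)/def2-SVP in the gas phase wherever nothing else is named, with each barrier counted from the complex of the two partners. By bond order is meant the Wiberg bond order in the IAO basis, by charge the IAO charge.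

The atoms to look at are S4 and O8, which are to be joined, then O2 and H8, and the link O8-O5. In the calculation, at 2% of the stretch of the path in which the bonds change the electronic energy at B3LYP-D3(BJ)/def2-SVP in the gas phase is 8.0 kcal/mol above the complex of the two partners, with S4-O8 at 2.39 Å (bond order 0.07), H8-O2 at 1.66 Å (0.12), O8-H8 at 1.00 Å (0.72), O8-O5 at 1.43 Å (0.94).

Do the bonds change together or one after the other? Along the path O8-O5 changes before H8-O2. And how do S4-O8 and H8-O2 go along the path? Along the path S4-O8 and H8-O2 change together. And the two bonds at H8? Along the path H8-O2 and O8-H8 change together. Along the path the bonds change in one stage.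

Where does the transition state lie? The transition state lies at 54% of the stretch of the path in which the bonds change. How do O8-O5 and H8-O2 stand against each other there? O8-O5 is further along than H8-O2 at the transition state. And H8-O2 against O8-H8? H8-O2 and O8-H8 are about equally far along at the transition state. How far have the bond changes come there? Judged by how far the bond changes have come at the transition state, 34% on average (under 40% early, over 60% late), the transition state is early; the per cent of the stretch says where it lies on the way, which is another measure.

How high is the barrier? The calculation gives a barrier of 22.2 kcal/mol in electronic energy above the complex of the two partners at B3LYP-D3(BJ)/def2-SVP in the gas phase. Beside it stands a barrier of 31.5 kcal/mol in electronic energy above the complex of the two partners at ωB97M-V/def2-TZVP//B3LYP-D3(BJ)/def2-SVP in the gas phase.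

The saddle point itself comes next, with S4-O8, H8-O2, O8-H8 and O8-O5 as the bonds to read. At 54% of the stretch of the path in which the bonds change the electronic energy at B3LYP-D3(BJ)/def2-SVP in the gas phase is 22.2 kcal/mol above the complex of the two partners, with S4-O8 at 1.94 Å (bond order 0.45), H8-O2 at 1.46 Å (0.23), O8-H8 at 1.06 Å (0.62), O8-O5 at 1.84 Å (0.47). At 54% of that stretch the path is not yet at its end: the energy there lies 72.7 kcal/mol above the minimum at the product end of the path. Next comes a reaction energy in electronic energy between the minima at the two ends of the path at B3LYP-D3(BJ)/def2-SVP in the gas phase that comes to -50.5 kcal/mol. The def2-SVP basis is too small for the bonds of oxidised sulfur. For steps of this kind the more reliable ωB97M-V/def2-TZVP puts the reaction energy about 14 kcal/mol lower than B3LYP-D3(BJ)/def2-SVP does, which would make it about -64 kcal/mol for this step.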